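Student: If I had only the drawn structures of `N/[CH:6]=[C:8](\N)[NH:7][N:4]=O>>N[CH:6]1[C:8](N)([N:4]=O)[NH:7]1`, how high a barrier and what kind of transition state would I come to, and how does that compare with the calculation?

Tutor: Let me start where a forecaster started, with nothing but the drawings. Its first thought was that the nitroso group should migrate from nitrogen to carbon while the freed nitrogen closes a small ring. The forecaster pictured N4 swinging across while staying bridged between its old and its new anchor. It reasoned that a bridging atom of this kind should sit roughly equally distant from both anchors, so that both partial bonds would be stretched to about the same length. The forecaster thought the open reactant would be held down in energy by its amino groups and by conjugation. It expected the three-membered ring product to lie well above the reactant. From that the forecaster concluded that the saddle point should look like the product, and that it would therefore come late. The forecaster argued that an energetically costly step with a migrating nitrogen and a ring closure should have a high barrier.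

Before the numbers, read the drawings yourself. In the reactant `N/[CH:6]=[C:8](\N)[NH:7][N:4]=O`, N7 carries the nitroso nitrogen N4 and is attached to C8, which is doubly bonded to C6. In the product `N[CH:6]1[C:8](N)([N:4]=O)[NH:7]1`, N7, C6 and C8 make up a three-membered ring, and N4 now stands on C8. So N7-N4 breaks, C8-N4 forms, N7-C6 forms, and C8-C6 drops to a single bond. The reacting atoms at the saddle point are N4, N7, C8 and C6, a ring of four atoms.

Now the geometry, bond by bond. The bond that is given up starts with N7-N4 measuring 1.33 Å at the reactant end of the path, and the optimised saddle point has N7-N4 measuring 2.11 Å at the transition state. On that distance, the forecast of 2.00 Å for N7-N4 is 0.11 Å shorter than the calculated value and counts as a hit. The new anchor of the nitroso nitrogen comes next: the calculation finds C8-N4 measuring 1.58 Å, against C8-N4 measuring 1.46 Å at the product end of the path. The blind forecast of 1.95 Å for C8-N4 at the transition state is 0.37 Å longer than the calculated value. N4 thus sits closer to C8 than to N7, not about equally far from both as the forecaster had guessed. The ring-closing contact is a different matter, with N7-C6 measuring 2.42 Å.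

Lengths tell only part of how far a bond has come, and for the rest we need a convention: by bond order is meant the Wiberg bond order in the IAO basis, by charge the IAO charge, at B3LYP-D3(BJ)/def2-SVP. In these terms N7-N4 has covered 70% of the way to its product bond order at the transition state, and C8-N4 has covered 75% of the way to its product bond order. For the ring closure, N7-C6 has covered 14% of the way to its product bond order. Over the whole set, on average the three forming and breaking bonds stand at 53% of their change in bond order. Concerning the place of the saddle point on the path, the blind forecast that the transition state would be late does not hold: the saddle point is central.

The charges show what happens to N7 meanwhile. It carries -0.19 e on N7 at the reactant end of the path and -0.58 e on N7 at the transition state.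

What remains is your question about the height. One convention beforehand: energies are given in electronic energy at ωB97M-V/def2-TZVP//B3LYP-D3(BJ)/def2-SVP in the gas phase, unless something else is named, and a barrier is counted from the minimum at the reactant end of the path. The climb to the saddle point comes out as a barrier of 53.7 kcal/mol in electronic energy above the minimum at the reactant end of the path at ωB97M-V/def2-TZVP//B3LYP-D3(BJ)/def2-SVP in the gas phase. Set beside this number, the blind forecast of 45.0 kcal/mol for the barrier in electronic energy above the minimum at the reactant end of the path at ωB97M-V/def2-TZVP//B3LYP-D3(BJ)/def2-SVP in the gas phase lies 8.7 kcal/mol under the calculated value.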